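The reactant side holds two molecules: an azide whose inner nitrogen sits on the substituted carbon of a propene unit, next to a methyl group and a terminal methylene, and ammonia. `C[C:1]([N:10]=[N+:4]=[N-:6])=[CH2:7].[NH3:9]>>C[C:1](=[N:10]/[N:4]=[N:6]\[NH2:9])[CH3:7]` As drawn, N9-N6 forms, C7-H9 forms and N9-H9 breaks, and the reacting atoms form a ring of seven atoms at the transition state. In the calculation, the reactant end of the path is one complex in which the two partners lie side by side.

Atom by atom, the IAO charge, at B3LYP-D3(BJ)/def2-SVP, in e at the reactant end of the path, then at the transition state, then at the product end: N6 -0.15, -0.16, -0.02; N9 -0.70, -0.33, -0.38; H9 0.23, 0.25, 0.15; C7 -0.38, -0.52, -0.42; C1 0.13, 0.15, 0.21; N10 -0.27, -0.30, -0.26; N4 0.36, 0.04, -0.14.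

N4 is the central nitrogen of the azide group, drawn with a formal positive charge between N10 and N6; on the way to the transition state N4 has become more negative by 0.32 e: the largest such shift among the named atoms. N9 is the nitrogen of ammonia, which carries three hydrogens on the reactant side and two in the amino group of the product; the largest shift toward positive charge among the named atoms on the way to the transition state is N9's: 0.37 e.

The Wiberg bond orders (IAO basis, at B3LYP-D3(BJ)/def2-SVP) of the bonds that change, again at the reactant end of the path, the transition state and the product end: N9-N6 0.00, 0.86, 1.23; C7-H9 0.00, 0.25, 0.94; N9-H9 0.94, 0.62, 0.00; N4-N6 2.35, 1.77, 1.71; C7-C1 1.82, 1.42, 1.02; C1-N10 1.06, 1.40, 1.78; N4-N10 1.49, 1.32, 1.07.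

N9-N6 joins the ammonia nitrogen to the terminal nitrogen of the azide, and C7-H9 places the hydrogen of ammonia on the methylene carbon, which is drawn as a methyl group in the product; of the bonds that form or break, N9-N6, which forms, has come furthest at the transition state, 70% of its change in bond order, and C7-H9, which forms, least, 26%. The synchronicity at the transition state is 0.69: it is counted only over the bonds that form or break (N9-N6, C7-H9 and N9-H9), not over those that only change their order, and 1 would mean that all of them have gone through the same share of their change in bond order. Reactant end of the path, transition state, product end: in that order, the sum of the Wiberg orders of the changing bonds that end at one atom: N4 (N4-N6 and N4-N10): 3.84, 3.09, 2.78, the transition state's neither the lowest nor the highest of the three by as much as 0.10; N9 (N9-N6 and N9-H9): 0.94, 1.48, 1.23, the transition state's the highest of the three. For the passage through the ring of seven atoms that links ammonia to both the azide terminus and the methylene carbon, the calculation finds a barrier of 44.7 kcal/mol in electronic energy above the separated molecules at ωB97M-V/def2-TZVP//B3LYP-D3(BJ)/def2-SVP in the gas phase.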